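The ring of atoms in which the bonds change at the saddle point of `CC/[CH:9]=[CH:8]/[CH:4]=[CH2:1].C=CC(=O)[CH:7]=[CH2:5]>>C=CC(=O)[C@H:7]1[CH2:1][CH:4]=[CH:8][C@@H:9](CC)[CH2:5]1` has six members: C1, C4, C8, C9, C5 and C7. The step drawn here, read from left to right, is a Diels-Alder reaction.

Which bonds must change? In the diene chain, C1 is the methylene end and C9 is the other end, which carries the ethyl group. In the second molecule, C5 is a methylene end and C7 carries the carbonyl group, whose other side holds a vinyl group that stands unchanged in the product. C1-C7 forms and C9-C5 forms, so two new bonds join the molecules and a ring closes. C1-C4, C8-C9 and C7-C5 each drop to a single bond, while C4-C8 rises to a double bond.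

What shape does the saddle point have? The transition state is endo and s-cis: the oxygen of the carbonyl group on C7 lies on the same side of its bond to C7 as the double bond C7-C5.

Where do the geometries come from? The saddle point and the minima on both sides were optimised at B3LYP-D3(BJ)/def2-SVP, and each other level here is a single point on those geometries. The level is B3LYP-D3(BJ)/def2-SVP in the gas phase, the energies are given in electronic energy and a barrier is counted from the separated molecules, unless something else is named.

Three further levels remain, and the open questions are plain. What does each of them do to the barrier of this step? How high is the barrier at each? What reaction energy belongs to each?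

Start with the shifts. For this saddle point, going from B3LYP-D3(BJ)/def2-SVP to M06-2X/def2-TZVP//B3LYP-D3(BJ)/def2-SVP, in electronic energy in the gas phase, raises the barrier, counted from the separated molecules, by 5.3 kcal/mol. With the next single point, going from B3LYP-D3(BJ)/def2-SVP to PBE0-D3(BJ)/def2-TZVP//B3LYP-D3(BJ)/def2-SVP, in electronic energy in the gas phase, moves the barrier, counted from the separated molecules, by 0.5 kcal/mol: the two values count as about the same. With the third, going from B3LYP-D3(BJ)/def2-SVP to ωB97X-D/def2-TZVP//B3LYP-D3(BJ)/def2-SVP, in electronic energy in the gas phase, raises the barrier, counted from the separated molecules, by 7.3 kcal/mol.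

How high does the barrier stand, then, at each level? In the calculation, the barrier in electronic energy above the separated molecules in the gas phase, always with the saddle point and the minima on both sides as optimised at B3LYP-D3(BJ)/def2-SVP, comes to 8.4 kcal/mol at B3LYP-D3(BJ)/def2-SVP, 13.7 kcal/mol at M06-2X/def2-TZVP, 8.9 kcal/mol at PBE0-D3(BJ)/def2-TZVP and 15.7 kcal/mol at ωB97X-D/def2-TZVP.

Now the reaction energies, which set the product ring against the two open-chain molecules. The step starts from a -43.4 kcal/mol reaction energy at B3LYP-D3(BJ)/def2-SVP in the gas phase, in electronic energy, between the separate, relaxed molecules of the two sides. Next comes a -43.5 kcal/mol reaction energy at M06-2X/def2-TZVP//B3LYP-D3(BJ)/def2-SVP in the gas phase, in electronic energy, between the separate, relaxed molecules of the two sides. The third entry is a -48.2 kcal/mol reaction energy at PBE0-D3(BJ)/def2-TZVP//B3LYP-D3(BJ)/def2-SVP in the gas phase, in electronic energy, between the separate, relaxed molecules of the two sides. The series closes with a -45.2 kcal/mol reaction energy at ωB97X-D/def2-TZVP//B3LYP-D3(BJ)/def2-SVP in the gas phase, in electronic energy, between the separate, relaxed molecules of the two sides.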